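Both paths start from a four-membered ring of three carbons and one nitrogen, drawn as `CC(C)[C@@H:7]1[CH2:3][CH:9]=[N:4]1` for the Z-imine path and as its mirror image `CC(C)[C@H:7]1[CH2:3][CH:9]=[N:4]1` for the E-imine path. The hand drawn is arbitrary, since either enantiomer can take either path. Walk round the ring with the labels. C7 carries the isopropyl group and one hydrogen, and it is bonded to C3, the ring methylene, and to N4. C9 links C3 to N4 and holds the double bond to nitrogen.

The bond changes are shared as well, and the labelled reaction is `CC(C)[C@@H:7]1[CH2:3][CH:9]=[N:4]1>>CC(C)/[CH:7]=[N:4]\[CH:9]=[CH2:3]`. C3-C7 breaks. C3-C9 rises to a double bond. N4-C7 rises to a double bond. C9-N4 drops to a single bond. Every atom of the ring survives in the open chain. The nitrogen ends up in the middle of that chain, bonded to C7 on one side and to C9 on the other. C3 becomes the end methylene of a vinyl group, and the isopropyl group stays on C7 throughout. A chemist pushing arrows on this ring draws identical arrows for both products.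

The fork lies in how the chain comes out. The N4-C7 double bond can carry its two groups in two ways. In `C=C/N=C\C(C)C`, the Z-imine, the isopropyl group and the vinyl group stand on the same side of that double bond. In `C=C/N=C/C(C)C`, the E-imine, they stand on opposite sides. The paths break and reshape identical bonds, then, and they go by the name of the imine alone.

That leaves plain questions. How long is the breaking bond at each transition state? How far from ring to chain has each structure come? How high is each barrier? And how do the two open chains compare with the ring they came from?

Start with the Z-imine path. The ring on this path opens through a structure with a C3-C7 distance of 2.16 Å at the Z-imine transition state. Turning to the E-imine path, the optimised structure has a C3-C7 distance of 2.11 Å at the E-imine transition state. For the charges and for how far each structure has come, a word on terms: the bond orders are of Wiberg's kind, in the IAO basis and the charges are IAO charges, at B3LYP-D3(BJ)/def2-SVP. Where do the two structures stand on the way from ring to chain? The transition state is central in both paths.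

Now the heights of the two passes. Unless something else is named, an energy here is an electronic energy at ωB97M-V/def2-TZVP on geometries from B3LYP-D3(BJ)/def2-SVP in the gas phase, and a barrier is counted from the reactant at its lowest located minimum. Setting the two paths side by side, from the E-imine path to the Z-imine path the barrier in electronic energy above the reactant at its lowest located minimum at ωB97M-V/def2-TZVP//B3LYP-D3(BJ)/def2-SVP in the gas phase goes up by 6.0 kcal/mol, from 34.3 kcal/mol to 40.3 kcal/mol. The E-imine path is favoured over the Z-imine path, of the paths computed.

What separates the two transition states? The breaking bond is one place to look, and there C3-C7 at the Z-imine transition state, 2.16 Å, is longer than that bond at the E-imine transition state, 2.11 Å. The two carbons that part company are another place to look: the two paths are about the same in the charge on C3 and the charge on C7, all at the transition state.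

Next come the products, two chains with identical atoms and identical connections. Of these two open chains, the reaction energy in electronic energy between the separate, relaxed molecules of the two sides at ωB97M-V/def2-TZVP//B3LYP-D3(BJ)/def2-SVP in the gas phase on the E-imine path, -5.4 kcal/mol, is lower than that on the Z-imine path, -1.5 kcal/mol. A second pair of barriers belongs beside the first: the barrier in electronic energy above the reactant at its lowest located minimum at B3LYP-D3(BJ)/def2-SVP in the gas phase on the Z-imine path, 37.3 kcal/mol, is higher than that on the E-imine path, 31.7 kcal/mol.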